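A: Here is the step, an aldehyde meeting an iridium complex: `Fc1ccc(-c2nc3sccn3c2[CH:4]=[O:7])cc1F.[IrH+:6]<-1<-2<-3<-45(<-[NH:5](CC[O:1]5)C)<-[c]5(C)[c]1([c]4([c]2([c-]53C)C)C)C>>Fc1ccc(-c2nc3sccn3c2[CH2:4][OH:7])cc1F.[Ir+:6]1<-2<-3<-4<-5(<-[c]6(C)[c]5(C)[c-]2(C)[c]3([c]46C)C)[O:1]CC[N:5]1C`.

B: Start at the far end, then. A difluorophenyl ring is bonded to a fused pair of rings holding sulfur and nitrogen, and the next ring carbon carries the aldehyde, C4 with O7.

A: And on the partner?

B: The ligands of Ir6 at the start include pentamethylcyclopentadienyl and an amino alkoxide. O1 is bonded to Ir6, an ethylene chain leads from O1 to N5, N5 carries a methyl group and H5, and H6 is bonded to Ir6.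

A: What happens between the partners?

B: The step is a transfer of two hydrogens, one from iridium and one from nitrogen, to a carbonyl group. As drawn, C4-H6 and O7-H5 form, and Ir6-H6 and N5-H5 break. The whole is neutral, as the charges drawn on the metal and on its ring cancel.

A: OrbMol v2 (a neural network potential) supplied both geometries and energies. The two molecules make up a single complex at the start and at the end.

B: The forecaster had the structures, the type of step, the method and a remark on the start, and no number. The forecaster reasoned that the hydride H6 sat beside the nitrogen-bound proton H5, so the aldehyde could be reduced in the outer sphere through a ring of Ir6, H6, C4, O7, H5 and N5, with no vacant site needed. It took the start to be a complex in which O7 already accepted from H5, a stabilisation counted into the barrier. It reasoned that the pentamethylcyclopentadienyl ring and the alkoxide oxygen O1 both pushed electron density onto iridium, which made H6 strongly hydridic and pointed to an early transfer over a lowered barrier. Against that, the forecaster judged that the fused electron-rich ring donated into the carbonyl and left C4 less electrophilic, that the neighbouring groups added some crowding, and that the difluorophenyl group offset the donation only slightly. Charge separation at the transition state was poorly stabilised in the gas phase, the forecaster judged, yet the concerted proton movement limited that cost. It settled on a modest barrier, with the hydride leading and the proton lagging or following closely, at an early-to-central saddle point where C4 and H6 stayed well apart and Ir6-H6 was only mildly stretched.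

A: OrbMol v2 approximates ωB97M-V/def2-TZVPD, and a small network trained at that level on like steps corrected its electronic energies. Zero-point energy is not part of the electronic energies, while a hydrogen moves in this step.

B: Energies are gas-phase electronic energy, counted from the starting minimum. The step passes through a saddle point 14.2 kcal/mol above the start. The start is one located arrangement of the partners, in one conformer, which need not be the lowest. End minus start is 0.5 kcal/mol, too little to call one the lower. On the barrier the forecaster named 9.0 kcal/mol, which is 5.2 kcal/mol too low.

A: And the hydrogens in transit?

B: The hydride still bridges metal and carbon at the saddle point, nearer to carbon, while the proton is on the move. In the starting form Ir6-H6 is 1.61 Å, at the top of the barrier 1.96 Å. On Ir6-H6 in the transition state the forecaster offered 1.73 Å, which is 0.23 Å too short. C4-H6 moves from 1.21 Å at the top of the barrier to 1.10 Å in the final form. For C4-H6 in the transition state the forecast came to 1.60 Å, 0.39 Å too long. N5-H5 is 1.02 Å in the starting form and 1.10 Å at the top of the barrier. No length is given for O7-H5 at the transition state, where the method is less certain. In the final form O7-H5 stands at 0.99 Å. The angle Ir6-H6-C4 measures 155° at the top of the barrier. The angle N5-H5-O7 is 169° at the top of the barrier.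

A: What of the carbonyl?

B: O7-C4 is 1.22 Å in the starting form, 1.32 Å at the top of the barrier and 1.40 Å in the final form.

A: And the chelate on the metal?

B: At the top of the barrier Ir6-N5 measures 2.11 Å; it is 2.16 Å in the starting form and 1.97 Å in the final form. Ir6-O1 goes from 2.06 Å through 2.00 Å at the top of the barrier to 1.96 Å.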